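Start with what hangs on the reacting atoms in `Br[C:6]#[N+:4][O-:7].C[C:3](C)=[CH:8]c1ccc(Cl)cc1>>C[C:3]1(C)[C:6](Br)=[N:4][O:7][C@@H:8]1c1ccc(Cl)cc1`. On the left, a bromine sits on C6, and C6 is tied to N4, which carries the formal positive charge. N4 in turn carries O7, with the formal negative charge. In the alkene, C3 bears two methyl groups, while C8 bears one hydrogen and the chlorine-carrying benzene ring. The step drawn here, read from left to right, is a 1,3-dipolar cycloaddition of a nitrile oxide to an alkene. Two bonds form, C6-C3 and O7-C8, and C3-C8 drops to a single bond. The product ring holds five atoms: C3, C6, N4, O7 and C8.

The forecaster reasoned that the two methyl groups on C3 would raise the barrier because the new carbon-carbon bond had to reach an already substituted carbon. The forecaster thought the bromine on C6 would partly offset that cost by making the dipole more reactive. The forecaster reasoned that trading a pi bond and part of the triple bond for two sigma bonds would be strongly downhill. It expected the new quaternary carbon and the lost conjugation between alkene and ring to temper that release.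

To put a figure on the climb, here the level is ωB97M-V/def2-TZVP//B3LYP-D3(BJ)/def2-SVP in the gas phase, energies are told in electronic energy and a barrier is measured from the separated molecules, save where something else is named. The calculation gives a 12.7 kcal/mol barrier in electronic energy above the separated molecules at ωB97M-V/def2-TZVP//B3LYP-D3(BJ)/def2-SVP in the gas phase. The blind forecast of 14.0 kcal/mol for the barrier in electronic energy above the separated molecules at ωB97M-V/def2-TZVP//B3LYP-D3(BJ)/def2-SVP in the gas phase came out 1.3 kcal/mol too high, which counts as a hit.

The same saddle point can be quoted another way. That count comes to a 17.4 kcal/mol barrier in electronic energy above the complex of the two partners at ωB97M-V/def2-TZVP//B3LYP-D3(BJ)/def2-SVP in the gas phase. How far apart do the two zeros lie? Counted from the complex of the two partners the barrier in electronic energy at B3LYP-D3(BJ)/def2-SVP in the gas phase is 6.9 kcal/mol higher than counted from the separated molecules. One caution: in a basis of this size each partner borrows the other's basis functions once the two are close, which lowers the complex and the transition state by a few kcal/mol against the separated molecules (basis-set superposition).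

Next comes the method, with the structures left as they are. Side by side, keeping the structures of the saddle point and of the minima on both sides as B3LYP-D3(BJ)/def2-SVP gave them, the barrier in electronic energy above the separated molecules in the gas phase is 6.8 kcal/mol at B3LYP-D3(BJ)/def2-SVP, 4.4 kcal/mol at B3LYP-D3(BJ)/6-31G(d), 8.2 kcal/mol at PBE0-D3(BJ)/def2-SVP, 10.0 kcal/mol at PBE0-D3(BJ)/def2-TZVP and 12.7 kcal/mol at ωB97M-V/def2-TZVP. Taken one at a time, with B3LYP-D3(BJ)/def2-SVP as the reference, B3LYP-D3(BJ)/6-31G(d)//B3LYP-D3(BJ)/def2-SVP gives a barrier, counted from the separated molecules, that is 2.4 kcal/mol lower, in electronic energy in the gas phase. Next, with B3LYP-D3(BJ)/def2-SVP as the reference, PBE0-D3(BJ)/def2-SVP//B3LYP-D3(BJ)/def2-SVP gives a barrier, counted from the separated molecules, that is 1.4 kcal/mol higher, in electronic energy in the gas phase. And for the remaining pair, with B3LYP-D3(BJ)/def2-SVP as the reference, PBE0-D3(BJ)/def2-TZVP//B3LYP-D3(BJ)/def2-SVP gives a barrier, counted from the separated molecules, that is 3.2 kcal/mol higher, in electronic energy in the gas phase.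

That leaves the product side, the ring `CC1(C)C(Br)=NO[C@@H]1c1ccc(Cl)cc1`. The path closes with a -42.1 kcal/mol reaction energy in electronic energy between the minima at the two ends of the path at B3LYP-D3(BJ)/def2-SVP in the gas phase. Beside it stands a -52.8 kcal/mol reaction energy in electronic energy between the minima at the two ends of the path at ωB97M-V/def2-TZVP//B3LYP-D3(BJ)/def2-SVP in the gas phase. The relaxed molecules show a -58.1 kcal/mol reaction energy in electronic energy between the separate, relaxed molecules of the two sides at ωB97M-V/def2-TZVP//B3LYP-D3(BJ)/def2-SVP in the gas phase. As for where the step ends, the blind forecast of -48.0 kcal/mol for the reaction energy in electronic energy between the separate, relaxed molecules of the two sides at ωB97M-V/def2-TZVP//B3LYP-D3(BJ)/def2-SVP in the gas phase came out 10.1 kcal/mol too high.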